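Which groups sit on the reacting atoms of `COC(=O)[C@:9]12[C@@H]3C[C@@H]3[C@H:4]([CH:1]=[CH:7]1)[O:8][C:6]2=O`? C9 is a quaternary carbon. It carries the methyl ester group and has three ring bonds: to the lactone carbonyl carbon C6, to the alkene carbon C7 and to a cyclopropane carbon. C4 carries a hydrogen, the ring oxygen O8, the alkene carbon C1 and the other cyclopropane carbon.

How are these atoms linked? C9 and C4 are the two bridgeheads of the bicycle, and three bridges of two atoms each join them. One bridge is the alkene, C7 and C1. One is the lactone unit, C6 and O8. The third is the pair of cyclopropane carbons that bear hydrogen and a ring bond to a bridgehead. The methylene carbon closes the three-membered ring and bears no label.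

What does the step do? The step as drawn is `COC(=O)[C@:9]12[C@@H]3C[C@@H]3[C@H:4]([CH:1]=[CH:7]1)[O:8][C:6]2=O>>COC(=O)[C:9]1=[CH:7][CH:1]=[CH:4][C@H]2C[C@H]21.O=[C:6]=[O:8]`. The lactone bridge leaves as carbon dioxide, made of C6, O8 and the carbonyl oxygen. C9-C6 breaks and C4-O8 breaks. Two bonds break in this step and none forms. The carbonyl at C6 keeps its double bond, and O8-C6 rises to a double bond.

What is left of the bicycle? A six-membered ring remains, made of C9, C7, C1, C4 and the two cyclopropane carbons. C9-C7 rises to a double bond, C1-C4 rises to a double bond, and C7-C1 drops to a single bond. The single alkene of the reactant has become a diene in the ring of `COC(=O)[C:9]1=[CH:7][CH:1]=[CH:4][C@H]2C[C@@H]12`. The methyl ester group stays on C9, which is now an alkene carbon. The cyclopropane comes through intact, fused to the ring at the two carbons next to C9 and C4.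

Energies are electronic, at B3LYP-D3(BJ)/def2-SVP; the barrier is counted from the minimum at the reactant end of the path; each number in a solvent rests on single points at the gas-phase geometries and is set against the gas phase; 0.5 kcal/mol or less counts as about the same.

For this step the calculation gives a barrier of 19.8 kcal/mol in the gas phase.

In acetonitrile the conductor-like model lowers the barrier by 2.3 kcal/mol and SMD lowers it by 2.0 kcal/mol.

In toluene the conductor-like model lowers the barrier by 1.2 kcal/mol and SMD lowers it by 0.9 kcal/mol.

Of the two solvents in the conductor-like model, acetonitrile gives the lower barrier, by 1.1 kcal/mol.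

Charges are IAO charges.

The labelled atoms are C9, C7, C1 and C4 of the carbon ring with C6 and O8 of the lactone bridge: at them C9-C6 and C4-O8 break, C9-C7, C1-C4 and O8-C6 rise to double bonds, and C7-C1 drops to a single bond.

The labelled atoms bear about as much charge, whatever its sign, at the transition state as at the reactant end of the path.

In every 100 steps computed alike whose labelled atoms bear about as much charge, signs aside, at the transition state, acetonitrile in the conductor-like model lowers the barrier in 54, raises it in 13 and leaves it about the same in 33: this step belongs to the 54 with the lower barrier; in SMD acetonitrile lowers this step's barrier.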